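`CC(C)(C)[C@H:5]([CH2:9][N+](=O)[O-])[O:2][CH:7]=[O:8]>>CC(C)(C)/[CH:5]=[CH:9]/[N+](=O)[O-].[O:2]=[CH:7][OH:8]`

`O=[N+]([O-])[CH2:9][C@@H:5](C(F)(F)F)[O:2][CH:7]=[O:8]>>[OH:8][CH:7]=[O:2].O=[N+]([O-])/[CH:9]=[CH:5]/C(F)(F)F`

The two reactions drawn here belong to one class: read from left to right, each is an ester pyrolysis (syn elimination of an acid from a carboxylic or carbonic ester).

What stays the same in the tert-butyl member and the trifluoromethyl member is the whole reacting core. Each starting molecule is a formate ester: the ester oxygen O2 sits on C5 and is joined to the formyl carbon C7, whose carbonyl oxygen is O8. Next door to C5 stands C9, a methylene carbon that carries the nitro group and the hydrogen H9. In both members H9 passes from carbon to the carbonyl oxygen: H9-O8 forms, H9-C9 breaks and C5-O2 breaks. In the same step C9-C5 rises to a double bond, O2-C7 rises to a double bond, and C7-O8 drops to a single bond. At the transition state the reacting atoms form a ring of six atoms: H9, O8, C7, O2, C5 and C9. The one group that is changed sits on C5: a tert-butyl group in the tert-butyl member, a trifluoromethyl group in the trifluoromethyl member. It stands directly on a reacting atom, the carbon that gives up its bond to O2, and none of the group's own bonds is drawn as changing. Each reaction gives two products: formic acid and a trans nitroalkene.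

For either member a barrier is the height above the reactant at its lowest located minimum; no lower barrier is named where the two lie within 1.0 kcal/mol; all barriers here are electronic energies in the gas phase; no structure is optimised anew for either level: the geometries are those of B3LYP-D3(BJ)/def2-SVP.

For the tert-butyl member the barrier at M06-2X/def2-TZVP is 43.4 kcal/mol, for the trifluoromethyl member it is 47.0 kcal/mol; between the two lies a gap of 3.6 kcal/mol, the tert-butyl member being the lower.

At ωB97M-V/def2-TZVP the calculation gives 42.1 kcal/mol for the tert-butyl member and 46.2 kcal/mol for the trifluoromethyl member: the tert-butyl member has the lower barrier, by 4.1 kcal/mol.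

Between M06-2X/def2-TZVP and ωB97M-V/def2-TZVP the two barriers move by -1.3 kcal/mol (the tert-butyl member) and -0.8 kcal/mol (the trifluoromethyl member); taken as the trifluoromethyl member's barrier less the tert-butyl member's, the gap is +3.6 kcal/mol at M06-2X/def2-TZVP and +4.1 kcal/mol at ωB97M-V/def2-TZVP, a move of 0.5 kcal/mol.

Taking the counted pairs of the class together, 192 pairs of 211 reactions, 2.5 kcal/mol is the median size of a barrier's move and 0.3 kcal/mol that of a gap's; eight of ten gaps move by 0.9 kcal/mol or less; 129 of the pairs have a gap that is called at M06-2X/def2-TZVP: at ωB97M-V/def2-TZVP the order is kept in 126 of these, turned round in none and too close to call in 3; this pair is among those counted.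

For a further pair of this class, take the gap at M06-2X/def2-TZVP as the estimate of the gap at ωB97M-V/def2-TZVP, usually to within 0.9 kcal/mol; against a gap's 0.3 kcal/mol, a barrier's own median move is 2.5 kcal/mol: twice as much or more; how true either level is lies outside these numbers.

Here the gap moves by 0.5 kcal/mol, which is within the allowance of 0.9 kcal/mol; the tert-butyl member has the lower barrier at M06-2X/def2-TZVP and at ωB97M-V/def2-TZVP alike: the order holds.

How often such an estimate holds was counted on some computed cases of the class; for further cases it may hold less often.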